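Question: how do the two reactants in `Fc1cc(F)cc([C:8]([CH:6]=[C:2]=[O:9])=[O:5])c1.C[C:3]#[C:7]C>>C[c:3]1[o:5][c:8](-c2cc(F)cc(F)c2)[cH:6][c:2](=[O:9])[c:7]1C` become the product, and in what sequence do the new bonds arise?

Two bonds have to be made, O5-C3 and C2-C7, and none has to be broken. O5 is the carbonyl oxygen on C8, and C8 also carries the aryl ring with its two fluorine atoms. C2 is the central carbon of the ketene, double-bonded to O9 and to C6, and C6 bears a hydrogen. C3 and C7 are the two carbons of the alkyne, each with a methyl group. C3 is to be joined to O5 and C7 to C2, so a ring closes through the chain O5, C8, C6, C2. The product has a six-membered ring with one oxygen atom in it. The step drawn here, read from left to right, is a [4+2] cycloaddition of an alpha-oxoketene with an alkyne to a 4H-pyran-4-one.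

For the bonds, bond orders are Wiberg bond orders in the IAO basis and charges are IAO charges. In the drawing, O5-C8 drops to a single bond, C6-C2 drops to a single bond and C8-C6 rises to a double bond. C3-C7 is a triple bond on the left and a double bond in the ring on the right. O9 stays on C2 as the carbonyl group of the ring. The aryl ring and the two methyl groups are drawn alike on both sides.

The reaction can now be followed along its path from the reactant end. What follows is electronic energy at B3LYP-D3(BJ)/def2-SVP in the gas phase wherever nothing else is named, with each barrier counted from the complex of the two partners. Look at O5 and C3, and at C2 and C7: 1% into the stretch of the path in which the bonds change, the electronic energy at B3LYP-D3(BJ)/def2-SVP in the gas phase stands at 12.2 kcal/mol above the complex of the two partners; O5-C3 is 2.59 Å long (bond order 0.02), C2-C7 is 2.46 Å long (0.09).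

Where does the transition state lie? The transition state lies at 35% of the stretch of the path in which the bonds change. How high is it? The calculation finds a 19.6 kcal/mol barrier in electronic energy above the complex of the two partners at B3LYP-D3(BJ)/def2-SVP in the gas phase, and beside it a 25.4 kcal/mol barrier in electronic energy above the complex of the two partners at ωB97M-V/def2-TZVP//B3LYP-D3(BJ)/def2-SVP in the gas phase.

Which of the two new bonds has come further at that saddle point? At the transition state, C2-C7 is further along than O5-C3. How far have the two forming bonds come there? The two forming bonds have made 27% of their change in bond order at the transition state, on average: by that measure (under 40% early, over 60% late) it is early; where it lies on the way, in per cent of the stretch, is another measure.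

Do the bonds change together or one after the other? Along the path C2-C7 changes before O5-C3. Along the path the bonds change in one stage. At what points on the path does each bond reach the midpoint of its change? C2-C7 is half changed at 38% of the stretch of the path in which the bonds change, and O5-C3 is half changed at 68% of that stretch.

Then O5-C3 and C2-C7 once more: 99% into the stretch of the path in which the bonds change, the electronic energy at B3LYP-D3(BJ)/def2-SVP in the gas phase stands at 20.3 kcal/mol below the complex of the two partners; O5-C3 is 1.47 Å long (bond order 0.97), C2-C7 is 1.49 Å long (1.01). At 99% of that stretch the path is not yet at its end: the energy there lies 34.2 kcal/mol above the minimum at the product end of the path. The step has a -54.5 kcal/mol reaction energy in electronic energy between the minima at the two ends of the path at B3LYP-D3(BJ)/def2-SVP in the gas phase.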